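`[CH2:1]=[O+:8][O-:6].CC(=O)c1ccc([CH:3]=[CH2:7])cc1>>CC(=O)c1ccc([CH:3]2[CH2:1][O:8][O:6][CH2:7]2)cc1`

`[CH2:1]=[O+:8][O-:6].CC(C)(C)[CH:3]=[CH2:7]>>CC(C)(C)[CH:3]1[CH2:1][O:8][O:6][CH2:7]1`

One class holds both reactions shown: taken from left to right as drawn, either one is a 1,3-dipolar cycloaddition of a carbonyl oxide to an alkene.

The single change between the two structures is the group on C3: a 4-acetylphenyl group in the 4-acetylphenyl member, a tert-butyl group in the tert-butyl member. In each member the left-hand side holds two separate molecules: the carbonyl oxide, a chain of C1, O8 and O6 with a positive formal charge on O8 and a negative one on O6, and an alkene with the double bond C3-C7, where C7 is a terminal methylene carbon. The right-hand side holds one neutral molecule with a five-membered ring of C3, C1, O8, O6 and C7. Two bonds form in both reactions, C1-C3 and O6-C7. C1-O8 drops to a single bond, and C3-C7 drops to a single bond. The changed group stands directly on an atom whose bonds change: on the left-hand side on the alkene carbon C3, on the right-hand side on the ring carbon C3, joined to C1 and C7. In the 4-acetylphenyl member a carbon of the benzene ring is bonded to C3, and the acetyl group lies further off, at the para position of that ring. In the tert-butyl member a quaternary carbon bearing three methyl groups is bonded to C3.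

Only the kind of energy changes; level and medium stay B3LYP-D3(BJ)/def2-SVP and the gas phase; the same structures, optimised at B3LYP-D3(BJ)/def2-SVP, are used for both kinds of energy, and the harmonic frequencies come from that level; lower means more negative or less positive, and a lower member is named only where the two differ by more than 1.0 kcal/mol; for both members the reaction energy is taken between the separate, relaxed molecules of the two sides, right-hand side less left-hand side; in the free energies the temperature is 298.15 K and each molecule is an ideal gas at 1 atm; two molecules end as one in both reactions: translation and rotation are given up for vibration, a loss of entropy that the free energy counts and the electronic energy does not.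

The reaction energies in electronic energy are -64.5 kcal/mol (the 4-acetylphenyl member) and -66.7 kcal/mol (the tert-butyl member); the difference comes to 2.2 kcal/mol, and the lower value belongs to the tert-butyl member.

In free energy the 4-acetylphenyl member shows a reaction energy of -46.3 kcal/mol, the tert-butyl member one of -48.4 kcal/mol, so that the tert-butyl member lies 2.1 kcal/mol lower.

The difference, the tert-butyl member's reaction energy less the 4-acetylphenyl member's, is what a formal exchange would cost or give: the tert-butyl member's reaction forwards together with the 4-acetylphenyl member's backwards.

The shifts from electronic energy to free energy are +18.2 kcal/mol (the 4-acetylphenyl member) and +18.3 kcal/mol (the tert-butyl member); that takes the difference from -2.2 kcal/mol to -2.1 kcal/mol: a change of 0.1 kcal/mol.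

The count for this class covers 196 pairs built from 175 reactions: this change of the kind of energy shifts a reaction energy by 17.9 kcal/mol and the difference within a pair by 0.4 kcal/mol, median sizes; in eight pairs out of ten the difference changes by at most 0.8 kcal/mol; 136 pairs can be ranked in electronic energy, and in free energy the ranking is unchanged in 121, reversed in none and lost, as too close, in 15; the pairs counted for the class include this pair.

Given a further pair from this class, carry the difference in electronic energy over unchanged; eight times out of ten the difference in free energy lies within 0.8 kcal/mol of that; in 121 of the 136 ranked pairs the lower member stays the same; a difference changes by 0.4 kcal/mol in the median, a reaction energy on its own shifts by 17.9 kcal/mol: at least twice as much; the 0.8 kcal/mol reflects how the differences scatter, not how accurate the harmonic treatment is.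

The rule, applied to this pair, misses by 0.1 kcal/mol, within the 0.8 kcal/mol allowed; the ranking is the same both times: the tert-butyl member lies lower in electronic energy and in free energy.

How often such an estimate holds was counted on some computed cases of the class; for further cases it may hold less often.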